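Start with the drawing: `CC[C@@:1]1(c2ccc(Cl)cc2)[CH2:5][C:8](=O)[O:7]1>>CC[C:1](c1ccc(Cl)cc1)=[CH2:5].O=[C:8]=[O:7]`. As drawn, from left to right, this step is a loss of carbon dioxide from a beta-lactone ([2+2] cycloreversion to an alkene).

The starting material `CC[C@@:1]1(c2ccc(Cl)cc2)[CH2:5][C:8](=O)[O:7]1` holds a four-membered ring of three carbons and one oxygen. C1 carries no hydrogen: it bears an ethyl group and a para-chlorophenyl group, and its other two bonds go to the ring atoms C5 and O7. These four groups are all different, so C1 is a stereocentre. Its neighbour C5 is a plain methylene with two hydrogens, bonded to C1 and C8. C8 is the carbonyl carbon of the lactone. It is singly bonded to C5 and to the ring oxygen O7, and its exocyclic oxygen keeps its double bond to C8 throughout. O7 is the ester oxygen, and it links C8 to C1. The ethyl group and the para-chlorophenyl group, with its chlorine opposite the point of attachment, have no bond that changes.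

Two bonds of the ring break, C5-C8 and C1-O7. These are opposite sides of the ring and share no atom. The other two ring bonds stay in place, and C5-C1 and O7-C8 each rise to a double bond. No hydrogen changes partner. One molecule becomes two, `[CH2:5]=[C:1](CC)c1ccc(Cl)cc1` and `O=[C:8]=[O:7]`. In the alkene, the new double bond joins C1, which still bears the ethyl and para-chlorophenyl groups and is no longer a stereocentre, to C5, now a terminal methylene. Carbon dioxide is made up of C8 and its two doubly bonded oxygens, O7 among them.

Both barriers count from the reactant at its lowest located minimum, at B3LYP-D3(BJ)/def2-SVP in the gas phase, with geometries and harmonic frequencies of that level; in this class one molecule passes through the saddle point. Added here is the change in zero-point energy, the energy that a molecule's vibrations keep even at absolute zero. A correction of -1.9 kcal/mol leads from 31.6 kcal/mol in electronic energy to 29.7 kcal/mol with zero-point energy. Four in five of 170 counted reactions of the class show a correction from -2.8 kcal/mol to -2.0 kcal/mol, median -2.4 kcal/mol. A margin of 0.4 kcal/mol around the electronic barrier less 2.4 kcal/mol took in at least four in five of these reactions: keep it for a further reaction. For this reaction the median correction gives 29.2 kcal/mol, the computed barrier 29.7 kcal/mol: a gap of 0.5 kcal/mol, outside the margin.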